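`C=[C:7]([NH:3][NH:1]O)[CH3:8]`

A methyl group and a methylene end sit on C7, and a hydroxyl group sits on N1, at the other end of the two-nitrogen chain: `C=[C:7]([NH:3][NH:1]O)[CH3:8]>>[CH4:8].C=[C-:7]/[NH+:3]=[N:1]\O`. The steps classed with this one are steps that start from one molecule, taken from a public data set and computed anew; they share one pattern of bonds with it: a carbon-hydrogen bond forms, a carbon-carbon bond breaks, a hydrogen-nitrogen bond breaks and a nitrogen-nitrogen single bond becomes a double bond. Of a structure only the changing bonds, and which of them have an atom in common, decide on membership; 10 non-hydrogen atoms is the largest member's size.

Note to self on the reactant: one open-chain molecule with no formal charges and six non-hydrogen atoms. The chain runs from the methylene end through C7 and N3 to N1 and on to the hydroxyl oxygen. C7 is doubly bonded to its methylene end and singly bonded to the methyl carbon C8 and to N3. N3 carries one hydrogen and a single bond to N1; N1 carries the hydroxyl group and H1. Two products come out of this one molecule, and four bonds change on the way to them. H1 ends up on C8: the N1-H1 bond breaks and the C8-H1 bond forms. C8-C7 breaks in the same step, and C8 with its new hydrogen is methane. The other product holds what is new on the chain: N1-N3 rises to a double bond, N1 bears that double bond and the hydroxyl group, N3 bears its hydrogen, C7 and a formal positive charge, and C7 bears the methylene end, N3 and a formal negative charge.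

In this class one molecule passes through the saddle point; level, geometries and harmonic frequencies: B3LYP-D3(BJ)/def2-SVP; an ideal gas, 298.15 K, 1 atm; barriers count from the minimum at the reactant end of the path. The Gibbs free energy of activation is the electronic barrier plus the changes in zero-point energy and thermal enthalpy, plus the entropy term, which is minus the temperature times the change in entropy. -6.7 kcal/mol: that is the correction of this step, whose barrier is 90.1 kcal/mol in electronic energy and 83.4 kcal/mol in free energy. A lone molecule gives up neither its translation nor much of its rotation on the way up, so the entropy term stays small: -0.9 kcal/mol. Over 51 counted steps of the class: a median correction of -5.5 kcal/mol, -6.5 kcal/mol to -4.6 kcal/mol for four in five; this step's correction lies under that range. With only the electronic barrier of a further step in hand: take off 5.5 kcal/mol, keep 1.0 kcal/mol as margin; at least four of five counted steps lay inside. On this step the rule predicts 84.6 kcal/mol, the calculation finds 83.4 kcal/mol, 1.2 kcal/mol away, outside the margin.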